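Look at the reaction as drawn, and at the groups on the atoms that react: `C=C[N:6]=[N+:1]=[N-:5].COC(=O)[C:4]#[C:7]C(F)(F)F>>C=C[n:6]1[n:1][n:5][c:7](C(F)(F)F)[c:4]1C(=O)OC`. As drawn, from left to right, this step is a 1,3-dipolar cycloaddition of an azide to an alkyne.

What do you see at the azide? Its structure, `C=C[N:6]=[N+:1]=[N-:5]`, is a chain of three nitrogens, N6, N1 and N5, and N6 carries a vinyl group. The formal charges stand on the other two atoms of the chain: a positive charge on N1, the central nitrogen, and a negative charge on N5, the end of the chain. Now take the alkyne, `COC(=O)[C:4]#[C:7]C(F)(F)F`. Each of its two triple-bonded carbons carries a group and neither carries a hydrogen: C4 bears the methyl ester group, joined through its carbonyl carbon, and C7 bears the trifluoromethyl group.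

Which atoms meet? You can read that from the labels on the right-hand side. N6, the nitrogen with the vinyl group, bonds to C4, the carbon with the ester group; that is N6-C4, a new bond. N5, the end of the azide chain, bonds to C7, the carbon with the trifluoromethyl group; that is N5-C7, the other new bond. And the triple bond of the alkyne? C4-C7 is a triple bond in the alkyne and a ring bond in the product, and N1-N5 stands in that ring as well. What do you have on the right, then? You have `C=C[n:6]1[n:1][n:5][c:7](C(F)(F)F)[c:4]1C(=O)OC`, a neutral five-membered ring of three nitrogens and two carbons, with the vinyl group on N6, the ester group on C4 and the trifluoromethyl group on C7.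

Electronic energies in the gas phase, barriers from the separated molecules; both levels on geometries from B3LYP-D3(BJ)/def2-SVP. The barrier of this step: 9.3 kcal/mol at B3LYP-D3(BJ)/def2-SVP; 14.9 kcal/mol at ωB97M-V/def2-TZVP; the move, +5.6 kcal/mol. The 125 steps of its class computed alike show +5.8 kcal/mol in the median for that change, eight of ten between +5.1 kcal/mol and +6.7 kcal/mol: this step lies inside that span. In eight of ten or more of these steps the class's median, added to the barrier at B3LYP-D3(BJ)/def2-SVP, gave the barrier at ωB97M-V/def2-TZVP to within 0.9 kcal/mol: on a next step of the class computed alike allow for that much. For this step the sum is 15.1 kcal/mol and the barrier at ωB97M-V/def2-TZVP 14.9 kcal/mol: 0.2 kcal/mol apart, within the allowance.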